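Two groups catch a synthetic chemist's eye on the drawing, a methyl ester and a trifluoromethyl group, and they sit on the two carbons of one alkene: `COC(=O)[C:3]1=[C:11](C(F)(F)F)[C@H:6]2[CH:5]=[CH:1][C@@H:10]1[C:9](=O)[O:7]2>>O=[C:9]=[O:7].COC(=O)[c:3]1[cH:10][cH:1][cH:5][cH:6][c:11]1C(F)(F)F`. As drawn, from left to right, this step is a retro-Diels-Alder loss of carbon dioxide from the bicyclic adduct of a 2-pyrone and an alkyne.

Going through the left-hand structure atom by atom, the ester hangs on C3 and the trifluoromethyl group on C11, with C3-C11 as the double bond between them. C3 is also bonded to C10, and C11 is also bonded to C6. C10 and C6 are the two bridgehead carbons, and each carries one hydrogen. The ester therefore stands one atom away from C10, the carbon that holds the carbonyl carbon C9. The trifluoromethyl group stands one atom away from C6, the carbon that holds the oxygen O7.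

A second alkene, C1-C5, joins the bridgeheads by another route, running from C10 through C1 and C5 to C6. C1 and C5 carry one hydrogen each and no other group. The third link between the bridgeheads is the C9-O7 unit, and C9 also carries a doubly bonded oxygen. The carbocycle of the reactant has six members, and this bridge of one carbon and one oxygen ties across it.

Now for what has to happen on the way to the right-hand side. Two bonds break, C10-C9 and C6-O7, and no bond forms between atoms that were apart. One molecule goes in and two come out. The bridge leaves as carbon dioxide: C9 keeps its carbonyl oxygen, and O7-C9 rises to a double bond. The six carbons stay behind as a benzene ring. Its atoms C3 and C11 are still neighbours and still hold the ester and the trifluoromethyl group, so the product is a benzoate ester with the trifluoromethyl group on the adjacent ring carbon. The hydrogens on C10, C1, C5 and C6 stay where they were, and neither substituent is touched.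

A bond's progress is the share made of its change in Wiberg bond order from end to end of the path; the energies, electronic, in the gas phase, at B3LYP-D3(BJ)/def2-SVP, count from the minimum at the reactant end of the path. The barrier comes to 15.9 kcal/mol, the reaction energy to -53.8 kcal/mol. At the saddle point C10-C9 measures 1.78 Å (bond order 0.61) and C6-O7 measures 1.90 Å (bond order 0.46). There the two breaking bonds have come 40% of their way on the mean; in its class, 372 steps computed alike, the median is 39% and eight of ten lie between 36% and 41%: this step lies at the upper edge of that span, within a point of its end. Cut in two at their median reaction energy, -53.4 kcal/mol, these steps stand so: the more downhill half has its saddle points at a median of 39%, the other half at 39%: within a point of each other: in this class the two halves do not part; this step is of the more downhill half. Three classes computed alike, in the order of their median reaction energies, each with that median and with the median of how far the bonds have come at its saddle points: this step's class, 372 steps: -53.4 kcal/mol, 39%; a four-electron ring opening of a 2H-oxete, 237 steps: -27.4 kcal/mol, 49%; a four-centre beta-elimination of a 2-substituted ethylsilane, 117 steps: -7.2 kcal/mol, 54%. Of every 100 steps of this step's class 0 have the bond in C10-C9's place further along at the saddle point, 83 the one in C6-O7's place, and in 17 the two are level or no call can be made; in this step C6-O7 is the further along. On a next step of this step's class allow for 3 points to either side of the class's median: eight of ten or more of its steps lie within that.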